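The forecaster had the drawn structures, the bonds that change, the level, the medium and the question, while every number of the calculation stayed hidden from it. The reaction as drawn is `Cc1ccc(-n2cnc3c(c2=O)sc2[n:2]cc4c(c23)[nH]cc4)cc1.[CH2:6]([Br:8])C=C>>[CH2:6]([n+:2]1c2c(c3[nH]ccc3c1)c1c(c(=O)n(-c3ccc(C)cc3)cn1)s2)C=C.[Br-:8]`. The change drawn is a substitution of halide by a pyridine-type nitrogen. N2-C6 forms and C6-Br8 breaks. Both reactants are neutral, and in the product N2 carries the allyl group and a formal positive charge, beside a bromide anion.

The forecaster reasoned that N2 would attack C6 from the back side. It argued that making a cation and an anion from neutral partners would be costly with nothing around to stabilise the charges. It pictured a late transition state with a strongly stretched carbon-bromine bond and a fairly short new bond. The vinyl group next to C6 should help, since its pi system would overlap with the p-like orbital at C6 in the trigonal arrangement. That overlap was thought to make the transition state slightly looser. The forecaster judged that the fused pyrrole ring would donate electron density and make N2 a good nucleophile. It expected the sulfur near N2 and the pyrimidinone to pull the other way. The forecaster reasoned that the large conjugated framework would spread positive charge effectively.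

OrbMol v2 (a neural network potential) gave both geometries and energies. The zero is the complex of both partners, in gas-phase electronic energy, if nothing else is said. For the bonds, charges and Wiberg bond orders are from GFN2-xTB.

The calculation shows a 34.0 kcal/mol barrier, and the blind guess of 23.0 kcal/mol for the barrier proved 11.0 kcal/mol too low. The path started from one starting conformer.

Of the two partners, the substrate has given up charge at the transition state, and the allyl bromide has taken up charge at the saddle point. The three reacting atoms stand with N2-C6-Br8 at 168° in the transition structure. The two changing bonds carry an N2-C6 bond order of 0.40 at the saddle and a C6-Br8 bond order of 0.41.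

The new bond in the product appears with N2-C6 at 1.48 Å in the path's last minimum. The computed saddle point has an N2-C6 separation of 1.91 Å in the transition state, and the forecast of 2.03 Å for N2-C6 ended up 0.12 Å too long.

The bond to bromine appears with C6-Br8 of length 1.96 Å in the path's first minimum. Stretched, the same bond shows C6-Br8 of length 2.59 Å at the saddle, and the guess of 2.48 Å for C6-Br8 ended up 0.11 Å too short. The potential aims to copy ωB97M-V with def2-TZVPD.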